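`C[C-:6](C#N)[NH+:9]=[CH2:2].C[CH3:1]`

Let us put the bond changes on the board. C6-H1 forms, C2-C1 forms, and C1-H1 breaks. The two molecules are `C[C-:6](C#N)[NH+:9]=[CH2:2]` and `C[CH3:1]`, and what comes out is `C[CH:6](C#N)[NH:9][CH2:2][CH2:1]C`.

We read the drawing. In the charged partner, C6 carries the formal negative charge, along with a methyl group and the cyano group. Its neighbour N9 carries the formal positive charge and is drawn with a double bond to the methylene carbon C2. The other partner is ethane, and it offers one carbon, C1, and one of the hydrogens on that carbon, H1. In the product, the former H1 sits on C6, C1 is attached to C2, and the chain runs from C6 through N9 and C2 to C1. The link between C2 and N9 is drawn double on the left and single on the right.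

That leaves us with questions the drawing cannot settle. Where on the path does the transition state lie? How high is it? And where do the three bonds stand at chosen points along the way?

We need two conventions to go on. For the bonds, by bond order is meant the Wiberg bond order in the IAO basis, by charge the IAO charge. For the energies, what follows is electronic energy at B3LYP-D3(BJ)/def2-SVP in the gas phase wherever nothing else is named, with each barrier counted from the complex of the two partners.

Now we walk from the reactant end. On the overall form, the path has a single stage. As for the top, the transition state comes at 44% of the stretch of the path in which the bonds change, and judged by how far the bond changes have come, the transition state is central. For each of the three bonds we can ask where its own midpoint falls: C1-H1 reaches half of its change at 43% of the stretch of the path in which the bonds change, C6-H1 reaches half of its change at 44% of that stretch, and C2-C1 reaches half of its change at 48% of that stretch.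

How high is that top? For the path itself the computation yields a barrier in electronic energy above the complex of the two partners at B3LYP-D3(BJ)/def2-SVP in the gas phase that comes to 43.8 kcal/mol. Beside it, on the same geometries, stands a barrier in electronic energy above the complex of the two partners at ωB97M-V/def2-TZVP//B3LYP-D3(BJ)/def2-SVP in the gas phase that comes to 42.1 kcal/mol.

Next we look at a point close beyond the top and ask where H1 is between its two carbons, and what the distance from C2 to C1 is there. In the calculation, at 49% of the stretch of the path in which the bonds change the electronic energy at B3LYP-D3(BJ)/def2-SVP in the gas phase is 41.3 kcal/mol above the complex of the two partners, with C6-H1 at 1.30 Å (bond order 0.60), C2-C1 at 2.29 Å (0.52), C1-H1 at 1.55 Å (0.31).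

What remains is the product end of the stretch. There the thing to look at is the carbon-carbon contact between C2 and C1, and whatever is left between C1 and H1. The optimised path shows that at 98% of that stretch the energy is 2.6 kcal/mol, with C6-H1 at 1.09 Å (bond order 0.87), C2-C1 at 1.94 Å (0.89), C1-H1 at 2.02 Å (0.02).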